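The bonds to be made and broken stand in the labelled reaction `COC(=O)[C:8]([C:6](C(F)F)=[CH2:4])=[N+:3]=[N-:9]>>COC(=O)[C:8]1=[C:6](C(F)F)[CH2:4][N:9]=[N:3]1`. C4-N9 is the one new bond, joining the terminal nitrogen to the methylene end. C4-C6 and N3-C8 drop to single bonds and C6-C8 rises to a double bond, and the drawing shows nothing that breaks outright. The ester group stays on C8 and the difluoromethyl group stays on C6. The product as drawn holds a five-membered ring. The step drawn here, read from left to right, is a 1,5-electrocyclisation of a vinyldiazo compound to a 3H-pyrazole.

How high is the saddle point on the way there? Does that height stay one number when the kind of energy, the level of theory or the medium changes? Where does the path end?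

Unless something else is named, an energy here is an electronic energy at ωB97M-V/def2-TZVP on geometries from B3LYP-D3(BJ)/def2-SVP in the gas phase, and a barrier is counted from the reactant at its lowest located minimum. For the step itself, the calculation gives a barrier in electronic energy above the reactant at its lowest located minimum at ωB97M-V/def2-TZVP//B3LYP-D3(BJ)/def2-SVP in the gas phase that comes to 31.2 kcal/mol. The vibrational ground state is the next thing to include, and the step then carries a barrier in electronic energy with zero-point energy above the reactant at its lowest located minimum at ωB97M-V/def2-TZVP//B3LYP-D3(BJ)/def2-SVP in the gas phase that comes to 30.2 kcal/mol.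

The enthalpy of activation is the difference in enthalpy between the saddle point and the reactant: the gap in electronic energy plus the zero-point and thermal terms. The corresponding figure for this step is a barrier in enthalpy above the reactant at its lowest located minimum at ωB97M-V/def2-TZVP//B3LYP-D3(BJ)/def2-SVP in the gas phase that comes to 29.7 kcal/mol. Going from electronic energy to enthalpy at B3LYP-D3(BJ)/def2-SVP in the gas phase lowers the barrier, counted from the reactant at its lowest located minimum, by 1.5 kcal/mol. On the next rung the step shows a barrier in free energy (harmonic, 1 atm) above the reactant at its lowest located minimum at ωB97M-V/def2-TZVP//B3LYP-D3(BJ)/def2-SVP in the gas phase that comes to 30.5 kcal/mol. Going from electronic energy to free energy (harmonic, 1 atm) at B3LYP-D3(BJ)/def2-SVP in the gas phase moves the barrier, counted from the reactant at its lowest located minimum, by 0.7 kcal/mol, which counts as about the same. Another treatment of the low modes yields a barrier in free energy (low modes after Grimme, 1 atm) above the reactant at its lowest located minimum at ωB97M-V/def2-TZVP//B3LYP-D3(BJ)/def2-SVP in the gas phase that comes to 30.6 kcal/mol. The standard state comes last in this series, and the step then shows a barrier in free energy (harmonic, 1 M) above the reactant at its lowest located minimum at ωB97M-V/def2-TZVP//B3LYP-D3(BJ)/def2-SVP in the gas phase that comes to 30.5 kcal/mol. With both of these changes in place, the step carries a barrier in free energy (low modes after Grimme, 1 M) above the reactant at its lowest located minimum at ωB97M-V/def2-TZVP//B3LYP-D3(BJ)/def2-SVP in the gas phase that comes to 30.6 kcal/mol.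

The geometries now stay fixed while the method for the energy varies. The barrier in electronic energy above the reactant at its lowest located minimum in the gas phase, always with the saddle point and the minima on both sides as optimised at B3LYP-D3(BJ)/def2-SVP, comes to 30.2 kcal/mol at B3LYP-D3(BJ)/def2-SVP, 28.4 kcal/mol at B3LYP-D3(BJ)/6-31G(d), 33.0 kcal/mol at M06-2X/6-31G(d), 31.8 kcal/mol at ωB97X-D/def2-SVP and 31.2 kcal/mol at ωB97M-V/def2-TZVP. Three of these values can also be stated as shifts from the level of the geometries. In electronic energy in the gas phase, the change from B3LYP-D3(BJ)/def2-SVP to B3LYP-D3(BJ)/6-31G(d)//B3LYP-D3(BJ)/def2-SVP lowers the barrier, counted from the reactant at its lowest located minimum, by 1.8 kcal/mol. In electronic energy in the gas phase, the change from B3LYP-D3(BJ)/def2-SVP to M06-2X/6-31G(d)//B3LYP-D3(BJ)/def2-SVP raises the barrier, counted from the reactant at its lowest located minimum, by 2.8 kcal/mol. In electronic energy in the gas phase, the change from B3LYP-D3(BJ)/def2-SVP to ωB97X-D/def2-SVP//B3LYP-D3(BJ)/def2-SVP raises the barrier, counted from the reactant at its lowest located minimum, by 1.6 kcal/mol.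

The medium is the last setting to vary, with two continuum models for each of two solvents. Going from the gas phase to a conductor-like polarizable continuum model of acetonitrile at B3LYP-D3(BJ)/def2-SVP, in electronic energy, moves the barrier, counted from the reactant at its lowest located minimum, by 0.4 kcal/mol, which counts as about the same, and going from the gas phase to the SMD (solvation model based on density) continuum model of acetonitrile at B3LYP-D3(BJ)/def2-SVP, in electronic energy, moves the barrier, counted from the reactant at its lowest located minimum, by 0.9 kcal/mol, which counts as about the same. Likewise, going from the gas phase to a conductor-like polarizable continuum model of toluene at B3LYP-D3(BJ)/def2-SVP, in electronic energy, moves the barrier, counted from the reactant at its lowest located minimum, by 0.3 kcal/mol, which counts as about the same, and going from the gas phase to the SMD (solvation model based on density) continuum model of toluene at B3LYP-D3(BJ)/def2-SVP, in electronic energy, moves the barrier, counted from the reactant at its lowest located minimum, by 0.5 kcal/mol, which counts as about the same.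

The path ends at `COC(=O)C1=C(C(F)F)CN=N1`, and the calculation assigns the step a -1.9 kcal/mol reaction energy in electronic energy between the minima at the two ends of the path at B3LYP-D3(BJ)/def2-SVP in the gas phase. Beside it stands a -8.2 kcal/mol reaction energy in electronic energy between the minima at the two ends of the path at ωB97M-V/def2-TZVP//B3LYP-D3(BJ)/def2-SVP in the gas phase.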